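A: In `C/[N:4]=[C:5](C)/[CH:7]=[C:6](/C)[O:8][C:9](=O)c1ccoc1>>C[N:4](/[C:5](C)=[CH:7]\[C:6](C)=[O:8])[C:9](=O)c1ccoc1` one bond has to be made and one has to be broken: N4-C9 forms and O8-C9 breaks.

B: So C9 changes partner. What is C9 as drawn?

A: The carbonyl carbon of an ester group. Besides its two oxygens it carries a furan ring, joined through a ring carbon one atom removed from the ring oxygen.

B: And the ester oxygen O8?

A: O8 is bonded to C6, which carries a methyl group and is double-bonded to C7. C7 bears one hydrogen and is joined by a single bond to C5.

B: What stands at the other end of that chain?

A: C5 carries a methyl group and is double-bonded to N4, and N4 carries a methyl group of its own. The reactant is an imine at one end and an enol ester at the other.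

B: If N4 takes C9, what happens to the rest of the chain?

A: N4 has three single bonds in the product: to its methyl group, to C5 and to C9. So N4-C5 drops to a single bond. At the other end O8 is left with C6 alone, and C6-O8 rises to a double bond. Between them, C5-C7 rises to a double bond and C7-C6 drops to a single bond.

B: Then each of the four bonds of the chain changes its drawn order. What is the product as drawn?

A: A ketone at C6 and an amide at N4, with C9 as the amide's carbonyl carbon, joined through the carbon-carbon double bond between C5 and C7. The furan ring, five atoms with one oxygen, is the same on both sides. Both sides are neutral, with no formal charge on any atom, and they are isomers.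

B: How high is the barrier to this transfer of the acyl group?

A: Energies are electronic, at B3LYP-D3(BJ)/def2-SVP; the barrier is counted from the minimum at the reactant end of the path; each number in a solvent rests on single points at the gas-phase geometries and is set against the gas phase; 0.5 kcal/mol or less counts as about the same.

A: The calculation gives a barrier of 6.8 kcal/mol in the gas phase.

B: In acetonitrile the conductor-like model lowers the barrier by 2.5 kcal/mol and SMD lowers it by 2.2 kcal/mol.

A: In toluene the conductor-like model lowers the barrier by 1.3 kcal/mol and SMD lowers it by 1.1 kcal/mol.

B: C9 keeps its carbonyl oxygen and the furan ring on both sides as drawn.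

A: Of the two solvents in the conductor-like model, acetonitrile gives the lower barrier, by 1.2 kcal/mol.

B: The charges are IAO charges.

A: The labelled atoms as drawn are the chain atoms N4, C5, C7, C6 and O8 and the carbonyl carbon C9, and at them N4-C9 forms, O8-C9 breaks, C5-C7 and C6-O8 rise to double bonds, and N4-C5 and C7-C6 drop to single bonds.

B: The labelled atoms bear about as much charge, whatever its sign, at the transition state as at the reactant end of the path.

A: Take 100 steps computed alike whose labelled atoms bear about as much charge, signs aside, at the transition state: acetonitrile in the conductor-like model lowers the barrier in 51 of them, leaves it about the same in 33 and raises it in 16; this step is among the 51 with the lower barrier; in SMD acetonitrile lowers this step's barrier.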